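Four bonds are at stake in `C[C:7](=O)[C@@H:1](N)[CH2:4][C:3](N)=O>>N[CH:1]=[CH2:4].C[C:7](=O)[C:3](N)=O`: C3-C7, C1-C7, C4-C3 and C1-C4. C1-C7 breaks, and C4-C3 breaks as well. C3-C7 forms, and C1-C4 rises to a double bond. The structures show what each atom brings to this change. C7 is the ketone carbon with its methyl group and C3 is the amide carbon. C1 carries the amino group and is joined to C7 and to the methylene carbon C4, which is in turn joined to C3. One molecule gives two. The amino group stays on C1 in `C=CN`, and the two carbonyl carbons are joined in `C[C:7](=O)[C:3](N)=O`. Each carbonyl carbon keeps its oxygen, C3 keeps its nitrogen, and no hydrogen changes place in the equation as drawn.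

At the saddle point the reacting atoms C1, C7, C3 and C4 form a ring of four atoms. The saddle point and the minima on both sides were optimised at B3LYP-D3(BJ)/def2-SVP in gas phase. Every other level discussed here is a single point on those geometries. Three questions are open. How high does the saddle point stand above the reactant end of the path? What does the reaction energy come to? How far do these two figures differ from one level to another?

Unless something else is named, an energy here is an electronic energy at B3LYP-D3(BJ)/def2-SVP in the gas phase, and a barrier is counted from the minimum at the reactant end of the path. For the step as drawn, the calculation finds a barrier in electronic energy above the minimum at the reactant end of the path at B3LYP-D3(BJ)/def2-SVP in the gas phase that comes to 78.1 kcal/mol. The two ends of the path are separated by a reaction energy in electronic energy between the minima at the two ends of the path at B3LYP-D3(BJ)/def2-SVP in the gas phase that comes to 20.5 kcal/mol.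

A single point with the basis set of the optimisation is the next level to take up. Here the saddle point carries a barrier in electronic energy above the minimum at the reactant end of the path at B3LYP/def2-SVP//B3LYP-D3(BJ)/def2-SVP in the gas phase that comes to 79.1 kcal/mol. Going from B3LYP-D3(BJ)/def2-SVP to B3LYP/def2-SVP//B3LYP-D3(BJ)/def2-SVP, in electronic energy in the gas phase, moves the barrier, counted from the minimum at the reactant end of the path, by 1.0 kcal/mol, which counts as about the same. The two ends of the path now stand apart by a reaction energy in electronic energy between the minima at the two ends of the path at B3LYP/def2-SVP//B3LYP-D3(BJ)/def2-SVP in the gas phase that comes to 19.4 kcal/mol.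

A single point with another functional and another basis set comes next. This single point yields a barrier in electronic energy above the minimum at the reactant end of the path at M06-2X/def2-TZVP//B3LYP-D3(BJ)/def2-SVP in the gas phase that comes to 81.9 kcal/mol. Going from B3LYP-D3(BJ)/def2-SVP to M06-2X/def2-TZVP//B3LYP-D3(BJ)/def2-SVP, in electronic energy in the gas phase, raises the barrier, counted from the minimum at the reactant end of the path, by 3.8 kcal/mol. The two ends of the path, finally, are separated by a reaction energy in electronic energy between the minima at the two ends of the path at M06-2X/def2-TZVP//B3LYP-D3(BJ)/def2-SVP in the gas phase that comes to 21.0 kcal/mol.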